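`C[N+:7]([CH-:6][C:9](C1CCC1)=[CH2:2])=[CH2:8]>>C[N:7]1[CH:6]=[C:9](C2CCC2)[CH2:2][CH2:8]1`

`CC(C)(C)[C:9](=[CH2:2])[CH-:6][N+:7](C)=[CH2:8]>>CC(C)(C)[C:9]1=[CH:6][N:7](C)[CH2:8][CH2:2]1`

One class holds both reactions shown: taken from left to right as drawn, either one is a 1,5-electrocyclisation of a C-vinyl azomethine ylide.

Both the cyclobutyl member and the tert-butyl member are built on the same open chain, running C8, N7, C6, C9, C2, with a methyl group on N7. On the left-hand side of each reaction this chain stands as one molecule carrying two formal charges: plus on N7, minus on C6. C8 is a methylene end double-bonded to N7, and C2 is a methylene end double-bonded to C9. On the right-hand side stands one neutral molecule, a five-membered ring holding one nitrogen. C8-C2 closes the ring; it is the one new bond, absent from the left-hand side. N7-C8 drops to a single bond, C9-C2 drops to a single bond, and C6-C9 rises to a double bond; no pair of atoms linked on the left is parted on the right. The formal charges are gone. The one group that is changed is the group on C9: a cyclobutyl ring in the cyclobutyl member, a tert-butyl group in the tert-butyl member. On both sides it sits directly on C9, an atom whose bonds change, and C9 is bonded to C2, one end of the new bond.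

The same structures, optimised at B3LYP-D3(BJ)/def2-SVP, are used for both kinds of energy, and the harmonic frequencies come from that level; the reaction energies compared come from the single level B3LYP-D3(BJ)/def2-SVP, for the gas phase; a reaction energy is, for both members, the difference between the reactant and the product, each at its lowest located minimum, left-hand side subtracted from right-hand side; lower means more negative or less positive, and a lower member is named only where the two differ by more than 1.0 kcal/mol; each free energy is that of ideal gases at 1 atm and 298.15 K.

For the reaction energy in electronic energy the calculation returns -39.6 kcal/mol for the cyclobutyl member and -41.7 kcal/mol for the tert-butyl member; the two differ by 2.1 kcal/mol, with the tert-butyl member the lower.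

The cyclobutyl member has a reaction energy of -36.8 kcal/mol in free energy, the tert-butyl member one of -39.1 kcal/mol; the difference comes to 2.3 kcal/mol, and the lower value belongs to the tert-butyl member.

On paper, the tert-butyl member's reaction forwards and the cyclobutyl member's backwards add up to an exchange, whose energy is the tert-butyl member's reaction energy less the cyclobutyl member's.

The step from electronic energy to free energy changes the reaction energy of the cyclobutyl member by +2.8 kcal/mol and that of the tert-butyl member by +2.6 kcal/mol; with its sign, the difference is -2.1 kcal/mol before and -2.3 kcal/mol after the change, 0.2 kcal/mol apart.

From 112 reactions of this class 154 pairs were formed and counted: the median sizes are 2.7 kcal/mol for the shift of a reaction energy and 0.3 kcal/mol for the change of a difference; in eight pairs out of ten the change stays at 0.8 kcal/mol or less; 132 pairs can be ranked in electronic energy, and in free energy the ranking is unchanged in 125, reversed in none and lost, as too close, in 7; the pairs counted for the class include this pair.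

On a further pair from this class, estimate the difference in free energy by the one in electronic energy; eight times out of ten the two lie within 0.8 kcal/mol; of the 132 ranked pairs the ranking survives in 125; one reaction energy alone shifts by 2.7 kcal/mol in the median, at least double the 0.3 kcal/mol of a difference; agreement between the two settings is counted; the accuracy of the harmonic treatment is a separate matter.

The rule, applied to this pair, misses by 0.2 kcal/mol, within the 0.8 kcal/mol allowed; the ranking is the same both times: the tert-butyl member lies lower in electronic energy and in free energy.

How often such an estimate holds was counted on some computed cases of the class; for further cases it may hold less often.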